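The reaction as drawn is `CO[C:9]1=[CH:4][C:6](=O)[C@H:7]1Cl>>CO/[C:9]([CH:4]=[C:6]=O)=[CH:7]\Cl`. The reactant holds a ring of four carbons: C4, C6, C7 and C9. A methoxy group sits on C9, a chlorine and a hydrogen sit on C7, a carbonyl oxygen sits on C6, and C4 carries one hydrogen and is joined to C9 by the ring's double bond. C7 is drawn with a defined configuration. Between the two sides of the arrow, C6-C7 breaks, so the ring opens. C6-C4 rises to a double bond, which leaves C6 doubly bonded to both C4 and its oxygen. C9-C7 rises to a double bond, and C4-C9 drops to a single bond. The chlorine stays on C7 and the methoxy group stays on C9.

The step drawn here, read from left to right, is an electrocyclic ring opening of a cyclobutenone to a vinylketene.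

How high does the saddle point of this opening lie, what energy separates the two ends of the step, and how far do these numbers differ from one level of theory to another? The saddle point and the minima on both sides were optimised at B3LYP-D3(BJ)/def2-SVP in the gas phase, and every other level discussed here is a single point on those structures.

Unless something else is named, an energy here is an electronic energy at B3LYP-D3(BJ)/def2-SVP in the gas phase, and a barrier is counted from the reactant at its lowest located minimum. For this opening the calculation finds a 22.1 kcal/mol barrier in electronic energy above the reactant at its lowest located minimum at B3LYP-D3(BJ)/def2-SVP in the gas phase. Between the two ends of the step stands a 6.4 kcal/mol reaction energy in electronic energy between the separate, relaxed molecules of the two sides at B3LYP-D3(BJ)/def2-SVP in the gas phase.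

What does another functional give when the basis set stays the same? The saddle point now lies at a 25.0 kcal/mol barrier in electronic energy above the reactant at its lowest located minimum at PBE0-D3(BJ)/def2-SVP//B3LYP-D3(BJ)/def2-SVP in the gas phase, and the two ends are separated by a 10.9 kcal/mol reaction energy in electronic energy between the separate, relaxed molecules of the two sides at PBE0-D3(BJ)/def2-SVP//B3LYP-D3(BJ)/def2-SVP in the gas phase. In electronic energy in the gas phase, the change from B3LYP-D3(BJ)/def2-SVP to PBE0-D3(BJ)/def2-SVP//B3LYP-D3(BJ)/def2-SVP raises the barrier, counted from the reactant at its lowest located minimum, by 2.9 kcal/mol.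

And with that functional in the second basis set? Here the opening has a 23.8 kcal/mol barrier in electronic energy above the reactant at its lowest located minimum at PBE0-D3(BJ)/def2-TZVP//B3LYP-D3(BJ)/def2-SVP in the gas phase, and its two ends stand apart by a 9.8 kcal/mol reaction energy in electronic energy between the separate, relaxed molecules of the two sides at PBE0-D3(BJ)/def2-TZVP//B3LYP-D3(BJ)/def2-SVP in the gas phase. In electronic energy in the gas phase, the change from B3LYP-D3(BJ)/def2-SVP to PBE0-D3(BJ)/def2-TZVP//B3LYP-D3(BJ)/def2-SVP raises the barrier, counted from the reactant at its lowest located minimum, by 1.7 kcal/mol.

Two further levels remain, each with its own functional. One of them assigns this saddle point a 26.1 kcal/mol barrier in electronic energy above the reactant at its lowest located minimum at M06-2X/6-31G(d)//B3LYP-D3(BJ)/def2-SVP in the gas phase, and the step itself comes with an 8.5 kcal/mol reaction energy in electronic energy between the separate, relaxed molecules of the two sides at M06-2X/6-31G(d)//B3LYP-D3(BJ)/def2-SVP in the gas phase. In electronic energy in the gas phase, the change from B3LYP-D3(BJ)/def2-SVP to M06-2X/6-31G(d)//B3LYP-D3(BJ)/def2-SVP raises the barrier, counted from the reactant at its lowest located minimum, by 4.0 kcal/mol.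

The remaining level assigns the opening a 27.2 kcal/mol barrier in electronic energy above the reactant at its lowest located minimum at ωB97X-D/def2-SVP//B3LYP-D3(BJ)/def2-SVP in the gas phase, and the same two ends are separated by a 10.4 kcal/mol reaction energy in electronic energy between the separate, relaxed molecules of the two sides at ωB97X-D/def2-SVP//B3LYP-D3(BJ)/def2-SVP in the gas phase. In electronic energy in the gas phase, the change from B3LYP-D3(BJ)/def2-SVP to ωB97X-D/def2-SVP//B3LYP-D3(BJ)/def2-SVP raises the barrier, counted from the reactant at its lowest located minimum, by 5.1 kcal/mol.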